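What happens to the atoms in this step, and how do I put a number on its two sides?

Start with the groups at the reacting atoms, which you can read straight from the drawing: `FC(F)(F)[C:1]#[N+:3][O-:5].CO/[CH:6]=[CH:9]\C>>CO[C@@H:6]1[O:5][N:3]=[C:1](C(F)(F)F)[C@@H:9]1C`.

The step drawn here, read from left to right, is a 1,3-dipolar cycloaddition of a nitrile oxide to an alkene.

Two molecules stand on the left. One of them, `[O-:5][N+:3]#[C:1]C(F)(F)F`, has a trifluoromethyl group on C1. Its C1-N3 bond is drawn as a triple bond, N3 carries a formal positive charge, and O5, bonded to N3, carries a formal negative charge. The other, `C/[CH:9]=[CH:6]\OC`, has a double bond between C6 and C9. A methoxy group sits on C6 and a methyl group on C9, and these two groups are drawn cis across that double bond.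

The right side is a single molecule, `CO[C@@H:6]1[O:5][N:3]=[C:1](C(F)(F)F)[C@@H:9]1C`, a five-membered ring made of C1, C9, C6, O5 and N3. Two bonds are new in it. C1-C9 forms between the carbon bearing the trifluoromethyl group and the carbon bearing the methyl group. O5-C6 forms between the negatively charged oxygen of the left side and the carbon bearing the methoxy group. C9-C6 drops to a single bond, and C1-N3 drops to a double bond. No link between two atoms is gone outright. The formal charges on N3 and O5 are gone from the drawing, and C6 and C9 are stereocentres in the product, each with its configuration drawn.

Everything here is at B3LYP-D3(BJ)/def2-SVP in the gas phase, the geometries and harmonic frequencies too; a reaction energy here is the product side's energy less the reactant side's, taken between the separate, relaxed molecules of the two sides; throughout this class two molecules become one. The electronic reaction energy of this step, -54.6 kcal/mol, becomes -50.3 kcal/mol with zero-point energy: the correction amounts to +4.3 kcal/mol. Zero-point energy is what vibrations hold even at absolute zero; one molecule made from two has more vibrations than the two had together. Over 22,029 computed steps of every class in which two molecules become one (up to 28 non-hydrogen atoms), around a median of +4.5 kcal/mol, four in five of the corrections lie from +3.4 kcal/mol to +5.6 kcal/mol; for a step whose class is not counted, that gives: electronic reaction energy plus 4.5 kcal/mol, margin 1.1 kcal/mol. That margin comes from the classes counted, most of them cycloadditions, and holds less often outside them. For the 1,539 steps counted in this class alone the correction has a median of +3.8 kcal/mol and spans +3.0 kcal/mol to +4.6 kcal/mol in four cases of five; this step lies inside that range. To estimate the reaction energy with zero-point energy of a further step of this class, add 3.8 kcal/mol to its electronic reaction energy and allow 0.8 kcal/mol (how far that range reaches from its median); neither margin says how accurate a reaction energy is at this level: each measures the spread of the correction. On this step, by the count of molecules alone, -54.6 kcal/mol plus 4.5 kcal/mol gives -50.1 kcal/mol, 0.2 kcal/mol from the computed -50.3 kcal/mol: inside the count's margin of 1.1 kcal/mol. By the class's rule the estimate is -54.6 kcal/mol plus 3.8 kcal/mol, or -50.8 kcal/mol: a gap of 0.5 kcal/mol to the computed -50.3 kcal/mol, inside that rule's margin of 0.8 kcal/mol; here the coarser rule comes nearer. This step's electronic reaction energy is better taken from ωB97M-V/def2-TZVP, which on the same geometries gives -62.1 kcal/mol.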